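`C[Si](C)(C)Cc1ccc[n:6][c:5]1[N:8]=[N+:9]=[N-:4]>>C[Si](C)(C)Cc1ccc[n:6]2[c:5]1[n:8][n:9][n:4]2`

`C[Si](C)(C)Oc1ccc[n:6][c:5]1[N:8]=[N+:9]=[N-:4]>>C[Si](C)(C)Oc1ccc[n:6]2[c:5]1[n:8][n:9][n:4]2`

The two reactions drawn here belong to one class: read from left to right, each is an azide-tetrazole ring closure.

One atom separates the two structures: the substituent's link to the ring is a methylene carbon in the (trimethylsilyl)methyl member and an oxygen in the trimethylsiloxy member. The rest of the drawings is identical, trimethylsilyl end included. Each molecule is an azidopyridine, with the azide on C5, the ring carbon bonded to the ring nitrogen N6. Azide chain, for my own later reference: N8 sits on C5, N9 is the middle atom and carries the formal plus charge, and N4 is the end atom and carries the formal minus charge. In both reactions the end of the chain bonds to the ring nitrogen: N6-N4 forms, the one new bond as drawn, and no bond breaks. C5-N8 gains double-bond character. The changed group stands on the ring carbon next to C5, and C5 lies between that carbon and N6, so the group is next to a reacting atom and off the atoms of the new bond. Each product is a fused bicycle, a five-membered tetrazole ring sharing an edge with a six-membered ring, with no formal charges drawn and the substituent still in its place.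

Every barrier below is computed at B3LYP-D3(BJ)/def2-SVP in the gas phase; the two barriers have the same kind of zero: the reactant at its lowest located minimum; at 1.0 kcal/mol or less a gap counts as too close to call; no structure is optimised anew for the other kind of energy: geometries and harmonic frequencies are those of B3LYP-D3(BJ)/def2-SVP; the free energies are for 298.15 K, each molecule taken as an ideal gas at 1 atm.

For the (trimethylsilyl)methyl member the barrier in electronic energy is 20.0 kcal/mol, for the trimethylsiloxy member it is 18.0 kcal/mol; the trimethylsiloxy member's is the lower by 2.0 kcal/mol.

In free energy the barrier is 20.3 kcal/mol for the (trimethylsilyl)methyl member and 17.9 kcal/mol for the trimethylsiloxy member; the gap is 2.4 kcal/mol, and the lower barrier is the trimethylsiloxy member's.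

The (trimethylsilyl)methyl member's barrier moves by +0.3 kcal/mol from electronic energy to free energy, the trimethylsiloxy member's by -0.1 kcal/mol; the trimethylsiloxy member's barrier less the (trimethylsilyl)methyl member's makes a gap of -2.0 kcal/mol before the change and of -2.4 kcal/mol after, a move of 0.4 kcal/mol.

For the 424 pairs counted in this class, which 368 reactions make up, barriers move by 0.3 kcal/mol in the median, gaps by 0.1 kcal/mol, each taken without its sign; in eight of ten pairs the gap moves by 0.3 kcal/mol at most; among the 82 pairs with a called gap in electronic energy the order is the same in free energy for 79, the other way round for none and too close to call for 3; this pair is among those counted.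

As for a further pair of this class, the gap in free energy is estimated as the gap in electronic energy, plus or minus 0.3 kcal/mol in eight cases of ten; the barriers themselves move at least twice as far: 0.3 kcal/mol in the median against 0.1 kcal/mol; what is counted is what the change of the kind of energy does to a pair's gap, not the error of the harmonic treatment.

Worked on this pair: a move of 0.4 kcal/mol, beyond the allowance of 0.3 kcal/mol; the trimethylsiloxy member has the lower barrier in electronic energy and in free energy alike: the order holds.

How often such an estimate holds was counted on some computed cases of the class; for further cases it may hold less often.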